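`CN(C)C(=O)[C@@:7](C)([CH3:6])[O:1][CH:9]=[O:5]`

C7 carries four groups: the methyl carbon C6, a second methyl group, the carbonyl carbon of the dimethylamide group, and O1 of the formate ester. C6 holds H6. O1 is joined to C9, which bears one hydrogen and the carbonyl oxygen O5.

Drawn with its labels, the step is `CN(C)C(=O)[C@@:7](C)([CH3:6])[O:1][CH:9]=[O:5]>>CN(C)C(=O)[C:7](C)=[CH2:6].[O:1]=[CH:9][OH:5]`.

The step drawn here, read from left to right, is an ester pyrolysis (syn elimination of an acid from a carboxylic or carbonic ester).

H6-O5 forms, while H6-C6 and C7-O1 break. C6-C7 rises to a double bond, O1-C9 rises to a double bond, and C9-O5 drops to a single bond. The reacting atoms form a ring of six atoms at the transition state.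

The forecaster reasoned that the tertiary centre at C7 would stabilise the positive charge developing there as C7-O1 stretched. The forecaster thought that the amide carbonyl would work against that charge but that the conjugated double bond would help later on. It expected C7-O1 to lengthen ahead of the hydrogen transfer to O5. The forecaster reasoned that the tertiary centre and the formate leaving group would lower the barrier. A central transition state should follow, with the carbon-oxygen bond stretched and the hydrogen midway between its two partners. The forecaster concluded that the path would run in one stage, a continuous descent from a single transition state with no hidden intermediate.

For the climb along the path, unless something else is named, an energy here is an electronic energy at B3LYP-D3(BJ)/def2-SVP in the gas phase, and a barrier is counted from the minimum at the reactant end of the path. Charges are IAO charges and bond orders are Wiberg bond orders in the IAO basis. The bonds to watch are H6-O5, H6-C6 and C7-O1. 4% into the stretch of the path in which the bonds change, the electronic energy at B3LYP-D3(BJ)/def2-SVP in the gas phase stands at 13.2 kcal/mol above the minimum at the reactant end of the path; H6-O5 is 1.94 Å long (bond order 0.03), H6-C6 is 1.09 Å long (0.91), C7-O1 is 1.66 Å long (0.77).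

Where on the path does the transition state lie? The transition state comes at 63% of the stretch of the path in which the bonds change. The blind forecast that the transition state would be central holds: the three forming and breaking bonds have made 53% of their change in bond order at the transition state, on average: by that measure (under 40% early, over 60% late) it is central; where it lies on the way, in per cent of the stretch, is another measure.

How high is that climb? The calculation gives a 44.1 kcal/mol barrier in electronic energy above the minimum at the reactant end of the path at ωB97M-V/def2-TZVP//B3LYP-D3(BJ)/def2-SVP in the gas phase. The path itself carries a 38.9 kcal/mol barrier in electronic energy above the minimum at the reactant end of the path at B3LYP-D3(BJ)/def2-SVP in the gas phase. The blind forecast of 40.0 kcal/mol for the barrier in electronic energy above the minimum at the reactant end of the path at B3LYP-D3(BJ)/def2-SVP in the gas phase was 1.1 kcal/mol too high, which counts as a hit.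

Do C7-O1 and H6-O5 change together or one after the other? The blind forecast that C7-O1 would change before H6-O5 along the path has the numbers leaning in its favour: they put C7-O1 ahead, though not by enough on every measure for a firm call. At the transition state, H6-O5 is less advanced than C7-O1, and C7-O1 is further along than H6-C6 at the transition state.

How many stages does the path have? The blind forecast that the path would run in one stage holds: the path has a single stage.

Beyond the saddle point, look again at H6 and O1. 75% into the stretch of the path in which the bonds change, the electronic energy at B3LYP-D3(BJ)/def2-SVP in the gas phase stands at 30.5 kcal/mol above the minimum at the reactant end of the path; H6-O5 is 1.06 Å long (bond order 0.64), H6-C6 is 1.59 Å long (0.19), C7-O1 is 2.23 Å long (0.09). The point at 75% of that stretch is not the path's end: its energy stands 21.3 kcal/mol above the minimum at the product end of the path. The reaction as a whole comes to a 9.2 kcal/mol reaction energy in electronic energy between the minima at the two ends of the path at B3LYP-D3(BJ)/def2-SVP in the gas phase.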